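Bonds to make and break in `C[C@@H:5]1[CH:1]=[C:9](c2ccc(Br)cc2)[CH2:3][C:6]1=[O:2]>>C/[CH:5]=[CH:1]/[C:9](c1ccc(Br)cc1)=[CH2:3].[C-:6]#[O+:2]`: C5-C6 and C3-C6 break, and nothing new forms between atoms that started apart. C5-C1 rises to a double bond, C9-C3 rises to a double bond, C1-C9 drops to a single bond, and C6-O2 goes from the double bond of a ketone to the triple bond of carbon monoxide.

Now the reactant as drawn. It is a five-membered ring of C5, C1, C9, C3 and C6. C6 is the ketone carbon and carries O2. Its two ring neighbours are C5, which bears a methyl group and one hydrogen and is the stereocentre, and C3, a methylene carbon. C1 and C9 are the ring alkene: C1 carries one hydrogen, C9 carries the para-bromophenyl group. So the ketone carbon is tied into the ring by exactly two bonds, and those two are the ones that break. Take them away and C6 keeps O2 alone, which is the whole of the small product. What stays is an open chain of four carbons, joined C5, C1, C9, C3.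

Count the bonds along that chain. C5 and C3 each lack a bond once C6 is gone, and the ring double bond lies between them. The drawn product settles this with a diene: double bonds at the two outer links of the chain, a single bond at the inner link. No hydrogen moves. C5 still has its hydrogen and methyl group, C3 its two hydrogens, C1 its one, and the para-bromophenyl group stays on C9. The stereocentre at C5 is gone, and C5-C1 is drawn E in the product. The drawing leaves one thing open: how high is the saddle point for pulling C6 out of the ring?

No structure was relaxed in a solvent: each number there rests on single points at the gas-phase geometries and is set against the gas phase; energies are electronic, at B3LYP-D3(BJ)/def2-SVP, the barrier counted from the minimum at the reactant end of the path; 0.5 kcal/mol or less counts as about the same. The calculation gives this loss of carbon monoxide a barrier of 52.9 kcal/mol in the gas phase. The conductor-like model raises the barrier by 2.1 kcal/mol in acetonitrile and raises it by 1.2 kcal/mol in toluene. SMD raises the barrier by 3.6 kcal/mol in acetonitrile and raises it by 2.6 kcal/mol in toluene. For acetonitrile SMD leaves the barrier 1.5 kcal/mol above the conductor-like model's, the larger of the two gaps between the models. The charges are IAO charges. The labelled atoms are the ring carbons C5, C1, C9 and C3, the ketone carbon C6 and its oxygen O2; at them C5-C6 and C3-C6 break, C5-C1 and C9-C3 rise to double bonds, C1-C9 drops to a single bond, and C6-O2 becomes the triple bond of carbon monoxide. Signs aside, the labelled atoms bear 0.40 e less charge at the transition state than at the reactant end of the path. Of every 100 steps computed alike whose labelled atoms bear over 0.10 e less charge, signs aside, at the transition state, acetonitrile in the conductor-like model lowers the barrier in 31, leaves it about the same in 37 and raises it in 32: this step is one of the 32 with the higher barrier; in SMD acetonitrile raises this step's barrier.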